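How far can the median of a class stand in for one of its members? To put that question to a single case, the case has to be read from its drawings before a number is asked for.

The reactant is `[H]/N=[C:7](/OCC)[C:6]#[N:9]`. C7 carries an imine nitrogen, an ethoxy group and a cyano group, and the cyano group is attached through its carbon, C6. The product is `CCO[C:7](=N)[N+:9]#[C-:6]`. Here the same two atoms, C6 and N9, are still joined to one another, but the unit now hangs on C7 through N9, and C6 is the free end with a formal negative charge while N9 bears the positive one. What has to happen to the bonds? C7-N9 forms and C7-C6 breaks. The cyano group turns round on C7, and at the transition state the reacting atoms C7, C6 and N9 form a ring of three atoms. The imine nitrogen and the ethoxy group are drawn the same on both sides.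

What makes this reaction one of a group, and how many reactions stand behind the group's numbers?

The class is defined by the bonds that form, break and change their bond order (C7-N9 forms, C7-C6 breaks, and C6-N9 changes its bond order), by one reactant molecule and by the data set of Grambow, Pattanaik and Green, computed anew at B3LYP-D3(BJ)/def2-SVP; nothing else is shared by rule. The numbers of the class are counted over 49 of the reactions of this class from the data set of Grambow, Pattanaik and Green that we have computed anew, drawn by lot, each with a path of our own that joins its two ends.

Before such a card is trusted, one has to know how close it comes when it is tried on its own reactions. For the energies that follow, the level is ωB97M-V/def2-TZVP//B3LYP-D3(BJ)/def2-SVP in the gas phase and the energies are given in electronic energy, unless something else is named; a barrier is counted from the minimum at the reactant end of the path. The test gives a mean absolute error of 6.3 kcal/mol for the card's own estimate of the barrier in electronic energy (the median of the other members), each member left out in turn. How often does it land close? By the same count, for 45% of the members the left-out estimate lies within two kcal/mol of the calculated barrier.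

What, then, is the anchor itself? The calculations yield a median barrier of the class of 58.4 kcal/mol in electronic energy above the minimum at the reactant end of the path. How wide is the spread on the near side? One marker is a 10th-percentile barrier of the class of 50.4 kcal/mol. For the energy between the two ends, the same count has a median reaction energy of the class of 20.3 kcal/mol in electronic energy.

Now the card is applied to the cyano imidate drawn above, and its own calculation is set beside it. The outcome is that the class card's estimate of 58.4 kcal/mol for the barrier in electronic energy above the minimum at the reactant end of the path at ωB97M-V/def2-TZVP//B3LYP-D3(BJ)/def2-SVP in the gas phase, made without this reaction, came out 9.4 kcal/mol too high.

What does the path of this reaction itself cost? Its saddle point comes with a 49.0 kcal/mol barrier in electronic energy above the minimum at the reactant end of the path at ωB97M-V/def2-TZVP//B3LYP-D3(BJ)/def2-SVP in the gas phase. And where does the isocyanide end lie? The two minima are separated by a reaction energy of 15.0 kcal/mol in electronic energy between the minima at the two ends of the path at ωB97M-V/def2-TZVP//B3LYP-D3(BJ)/def2-SVP in the gas phase. As to where along the path the summit stands, the saddle point is central.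

The lengths remain. What do the two bonds to C7 look like at the saddle points counted on the card? There is a median C7-N9 length of 1.85 Å at the transition states of the class and a median C7-C6 length of 1.80 Å. Carried over to this reaction, the class card's estimate of 1.85 Å for C7-N9 at the transition state, made without this reaction, came out 0.05 Å too long. For the other bond, the class card's estimate of 1.80 Å for C7-C6 at the transition state, made without this reaction, came out 0.06 Å too long. The optimised three-atom ring of this reaction has C7-N9 at 1.80 Å and C7-C6 at 1.74 Å at the transition state.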